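Question: for the fragmentation `N#[C:3][C@@H:7]1C[C@@H:2]1[CH:9]=O>>C1[CH:2]=[CH:7]1.N#[C:3][CH:9]=O`, how high is the barrier at the level of the geometries, and by how much does the number move when the energy is evaluated again at the other levels?

At the saddle point the reacting atoms C9, C3, C7 and C2 form a ring of four atoms, and every bond that changes lies in it. The reactant `N#[C:3][C@@H:7]1C[C@@H:2]1[CH:9]=O` is a cyclopropane in which C7 carries the cyano group through its carbon C3, while the neighbouring ring carbon C2 carries the aldehyde carbon C9. Two substituent bonds are given up: C9-C2 breaks, and C7-C3 breaks. The two carbons set free join each other, so C9-C3 forms and the cyano and aldehyde groups leave as one molecule, `N#CC=O`. What remains of the three-membered ring keeps its methylene carbon, and C2-C7 rises to a double bond, which gives `C1=CC1`.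

The saddle point and the minima on both sides of it were optimised at B3LYP-D3(BJ)/def2-SVP in the gas phase; each other level is a single point on those geometries. As for the convention, energies are given in electronic energy at B3LYP-D3(BJ)/def2-SVP in the gas phase, unless something else is named, and a barrier is counted from the minimum at the reactant end of the path.

How high is the climb at the level of the geometries? The calculation gives a barrier of 100.4 kcal/mol in electronic energy above the minimum at the reactant end of the path at B3LYP-D3(BJ)/def2-SVP in the gas phase. Where does the path end? The same calculation gives a 61.4 kcal/mol reaction energy in electronic energy between the minima at the two ends of the path at B3LYP-D3(BJ)/def2-SVP in the gas phase.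

What does the energy become once the dispersion correction is left out of the name and the basis set is kept? For the climb the calculation gives a barrier of 100.9 kcal/mol in electronic energy above the minimum at the reactant end of the path at B3LYP/def2-SVP//B3LYP-D3(BJ)/def2-SVP in the gas phase. Set against the geometries' own level, in electronic energy in the gas phase, the change from B3LYP-D3(BJ)/def2-SVP to B3LYP/def2-SVP//B3LYP-D3(BJ)/def2-SVP moves the barrier, counted from the minimum at the reactant end of the path, by 0.5 kcal/mol, which counts as about the same. Between the two ends the calculation gives a 60.6 kcal/mol reaction energy in electronic energy between the minima at the two ends of the path at B3LYP/def2-SVP//B3LYP-D3(BJ)/def2-SVP in the gas phase.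

What does the remaining level give, whose name differs in both of its parts? Here the calculation gives a barrier of 104.1 kcal/mol in electronic energy above the minimum at the reactant end of the path at M06-2X/def2-TZVP//B3LYP-D3(BJ)/def2-SVP in the gas phase. Between the two ends it gives a 61.2 kcal/mol reaction energy in electronic energy between the minima at the two ends of the path at M06-2X/def2-TZVP//B3LYP-D3(BJ)/def2-SVP in the gas phase. As for the shift of the climb, in electronic energy in the gas phase, the change from B3LYP-D3(BJ)/def2-SVP to M06-2X/def2-TZVP//B3LYP-D3(BJ)/def2-SVP raises the barrier, counted from the minimum at the reactant end of the path, by 3.7 kcal/mol.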